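Which bonds change in the step `CC(C)O[C:9](=[O:7])[CH:8]=[C:6]=[O:5].CCO[C:4]#[CH:1]>>CCO[c:4]1[o:7][c:9](OC(C)C)[cH:8][c:6](=[O:5])[cH:1]1`, what stands at each reacting atom, and what barrier does the calculation give?

As drawn, from left to right, this step is a [4+2] cycloaddition of an alpha-oxoketene with an alkyne to a 4H-pyran-4-one.

Two new bonds have to be made, O7-C4 and C6-C1. No bond breaks outright: the remaining changes are changes of order between atoms that stay joined. The ketene partner, `CC(C)O[C:9](=[O:7])[CH:8]=[C:6]=[O:5]`, brings a chain of four atoms: O7, C9, C8 and C6. O7 is the carbonyl oxygen of the ester group, doubly bonded to C9. C9 also carries the isopropoxy group and is singly bonded to C8. C8 bears one hydrogen and is doubly bonded to C6, the ketene carbon, which is in turn doubly bonded to O5. The alkyne partner, `[CH:1]#[C:4]OCC`, brings two atoms, C4 and C1, joined by a triple bond. C4 carries the ethoxy group through its oxygen, and C1 is the terminal carbon with one hydrogen.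

O7-C4 joins the ester oxygen to the alkyne carbon that bears the ethoxy group. C6-C1 joins the ketene carbon to the terminal alkyne carbon. Along the chain, O7-C9 drops to a single bond, C9-C8 rises to a double bond and C8-C6 drops to a single bond. C4-C1 goes from a triple bond to a double bond.

New in the product is a six-membered ring of O7, C4, C1, C6, C8 and C9. C4 now bears the ethoxy group beside the ring oxygen O7, C9 keeps the isopropoxy group, C6 holds O5 as the ring ketone, and C1 and C8 each keep their hydrogen.

Both barriers are electronic energies in the gas phase, counted from the separated molecules, on geometries from B3LYP-D3(BJ)/def2-SVP. The barrier of this step: 3.2 kcal/mol at B3LYP-D3(BJ)/def2-SVP; 6.4 kcal/mol at B3LYP-D3(BJ)/def2-TZVP; the move, +3.2 kcal/mol. Its class, 47 steps computed alike, has a median of +3.4 kcal/mol for that change, with eight of ten from +2.9 kcal/mol to +4.1 kcal/mol: this step lies inside that span. For a next step of this class computed alike: add the class's median to the barrier at B3LYP-D3(BJ)/def2-SVP and allow for 0.7 kcal/mol: so near the sum came to the barrier at B3LYP-D3(BJ)/def2-TZVP in eight of ten or more of these steps. For this step the sum is 6.6 kcal/mol and the barrier at B3LYP-D3(BJ)/def2-TZVP 6.4 kcal/mol: 0.2 kcal/mol apart, within the allowance.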